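Look at what sits on the reacting atoms in `CC(=O)N[c:1]1o[cH:2][cH:8][cH:3]1.COC(=O)[CH:9]=[O:4]>>COC(=O)[C@H:9]1[C@@:1]2(NC(C)=O)O[C@H:2]([CH:8]=[CH:3]2)[O:4]1`. C1 carries the acetamido nitrogen and the ring oxygen, and C3 is its neighbour in the ring. C2 carries that same ring oxygen and a hydrogen, and C8 is its neighbour. In the other molecule, C9 carries a hydrogen and the ester group, and it is double-bonded to O4.

What has to change? C1-C9 and C2-O4 are the two bonds that form. C9-O4 drops to a single bond, as do C1-C3 and C8-C2, and C3-C8 rises to a double bond.

The step drawn here, read from left to right, is a hetero-Diels-Alder reaction of a diene with a heterodienophile.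

What would you expect from the structures alone? The forecaster reasoned that the nitrogen on C1 pushes electron density into the ring. It reasoned that the ester group makes the carbonyl at C9 strongly electron-poor. That polarized match should keep the barrier below that of an unactivated furan cycloaddition. And the energy of the whole step? The forecaster judged that giving up the furan ring's stabilisation and a strong carbonyl pi bond would cost much. It reasoned that two new sigma bonds would pay this back, one of them a strong carbon-oxygen bond. The forecaster concluded that the step would be exothermic in electronic energy.

So how high is the barrier? Unless something else is named, an energy here is an electronic energy at ωB97M-V/def2-TZVP on geometries from B3LYP-D3(BJ)/def2-SVP in the gas phase and a barrier is counted from the separated molecules. The calculation gives you a barrier of 13.5 kcal/mol above the separated molecules, in electronic energy at ωB97M-V/def2-TZVP//B3LYP-D3(BJ)/def2-SVP in the gas phase. The blind forecast of 14.0 kcal/mol for the barrier in electronic energy above the separated molecules at ωB97M-V/def2-TZVP//B3LYP-D3(BJ)/def2-SVP in the gas phase lies 0.5 kcal/mol over the calculated value and counts as a hit.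

That is one number for this saddle point, and you can quote others. Bring in zero-point energy and you arrive at a barrier of 15.0 kcal/mol above the separated molecules, in electronic energy with zero-point energy at ωB97M-V/def2-TZVP//B3LYP-D3(BJ)/def2-SVP in the gas phase. Enthalpy comes next, and with it you have a barrier of 14.1 kcal/mol above the separated molecules, in enthalpy at ωB97M-V/def2-TZVP//B3LYP-D3(BJ)/def2-SVP in the gas phase.

What about free energy? Taken for activation, it is the quantity that enters the rate constant of the step. The harmonic treatment gives a barrier of 29.0 kcal/mol above the separated molecules, in free energy (harmonic, 1 atm) at ωB97M-V/def2-TZVP//B3LYP-D3(BJ)/def2-SVP in the gas phase. Switch to the low modes after Grimme and you find a barrier of 29.6 kcal/mol above the separated molecules, in free energy (low modes after Grimme, 1 atm) at ωB97M-V/def2-TZVP//B3LYP-D3(BJ)/def2-SVP in the gas phase. Now take the other standard state. The harmonic treatment there gives a barrier of 27.1 kcal/mol above the separated molecules, in free energy (harmonic, 1 M) at ωB97M-V/def2-TZVP//B3LYP-D3(BJ)/def2-SVP in the gas phase. The low-mode treatment gives a barrier of 27.7 kcal/mol above the separated molecules, in free energy (low modes after Grimme, 1 M) at ωB97M-V/def2-TZVP//B3LYP-D3(BJ)/def2-SVP in the gas phase.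

Where does the step lead? The step shows a reaction energy that comes to -6.6 kcal/mol between the separate, relaxed molecules of the two sides, in electronic energy at ωB97M-V/def2-TZVP//B3LYP-D3(BJ)/def2-SVP in the gas phase. The blind forecast of -10.0 kcal/mol for the reaction energy in electronic energy between the separate, relaxed molecules of the two sides at ωB97M-V/def2-TZVP//B3LYP-D3(BJ)/def2-SVP in the gas phase lies 3.4 kcal/mol under the calculated value. The path has a reaction energy that comes to 1.8 kcal/mol between the minima at the two ends of the path, in electronic energy at ωB97M-V/def2-TZVP//B3LYP-D3(BJ)/def2-SVP in the gas phase. The path also has a reaction energy that comes to 9.9 kcal/mol between the minima at the two ends of the path, in electronic energy at B3LYP-D3(BJ)/def2-SVP in the gas phase.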